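The one bond that has to break in `C[Si](C)(C)[C@H:4]1[C:7](=O)[CH:6]=[C:1]1F>>C[Si](C)(C)/[CH:4]=[C:1](/F)[CH:6]=[C:7]=O` is C7-C4, the ring bond between the carbonyl carbon and the carbon that bears the silicon. No bond forms between atoms that were unbonded. Three other bonds change their order: C7-C6 rises to a double bond, C1-C4 rises to a double bond, and C6-C1 drops to a single bond. The reactant holds a four-membered ring of C1, C4, C6 and C7. C7 carries the carbonyl oxygen, C1 carries the fluorine, and C4 carries the trimethylsilyl group and a hydrogen. On the right of the arrow the same four carbons form an open chain in the sequence C4, C1, C6, C7, with the fluorine still on C1 and the silyl group still on C4. C7 keeps its oxygen and now has double bonds on both sides. C4, a stereocentre as drawn on the left, is a doubly bonded carbon on the right. The step drawn here, read from left to right, is an electrocyclic ring opening of a cyclobutenone to a vinylketene.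

The saddle point and the minima on both sides were optimised at B3LYP-D3(BJ)/def2-SVP, and every other level here is a single point on those geometries. How high does the saddle point stand above the reactant, and how far does that figure differ from level to level? Unless something else is named, an energy here is an electronic energy at B3LYP-D3(BJ)/def2-SVP in the gas phase, and a barrier is counted from the reactant at its lowest located minimum.

The shifts come level by level, opening with the pair that shares one functional and differs in basis set. Set against B3LYP-D3(BJ)/def2-SVP, M06-2X/6-31G(d)//B3LYP-D3(BJ)/def2-SVP raises the barrier, counted from the reactant at its lowest located minimum, by 3.9 kcal/mol, both in electronic energy in the gas phase. For the second member of that pair, set against B3LYP-D3(BJ)/def2-SVP, M06-2X/def2-TZVP//B3LYP-D3(BJ)/def2-SVP raises the barrier, counted from the reactant at its lowest located minimum, by 2.1 kcal/mol, both in electronic energy in the gas phase. The next single point stays on the basis set of the geometry's own level and uses another functional. Set against B3LYP-D3(BJ)/def2-SVP, PBE0-D3(BJ)/def2-SVP//B3LYP-D3(BJ)/def2-SVP raises the barrier, counted from the reactant at its lowest located minimum, by 3.2 kcal/mol, both in electronic energy in the gas phase. Next, set against B3LYP-D3(BJ)/def2-SVP, ωB97M-V/def2-TZVP//B3LYP-D3(BJ)/def2-SVP raises the barrier, counted from the reactant at its lowest located minimum, by 2.5 kcal/mol, both in electronic energy in the gas phase. Finally, set against B3LYP-D3(BJ)/def2-SVP, ωB97X-D/def2-SVP//B3LYP-D3(BJ)/def2-SVP raises the barrier, counted from the reactant at its lowest located minimum, by 5.7 kcal/mol, both in electronic energy in the gas phase.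

Now the barriers themselves, in the same order of levels, with the geometry's own level at the head. The barrier in electronic energy above the reactant at its lowest located minimum in the gas phase, always with the saddle point and the minima on both sides as optimised at B3LYP-D3(BJ)/def2-SVP, comes to 18.2 kcal/mol at B3LYP-D3(BJ)/def2-SVP, 22.1 kcal/mol at M06-2X/6-31G(d), 20.3 kcal/mol at M06-2X/def2-TZVP, 21.5 kcal/mol at PBE0-D3(BJ)/def2-SVP, 20.7 kcal/mol at ωB97M-V/def2-TZVP and 23.9 kcal/mol at ωB97X-D/def2-SVP.

What of the balance between the two sides of the step? The geometry's own level has a reaction energy of -4.6 kcal/mol in electronic energy between the separate, relaxed molecules of the two sides at B3LYP-D3(BJ)/def2-SVP in the gas phase. The pair of single points that opened the series has a reaction energy of -1.8 kcal/mol in electronic energy between the separate, relaxed molecules of the two sides at M06-2X/6-31G(d)//B3LYP-D3(BJ)/def2-SVP in the gas phase and a reaction energy of -4.6 kcal/mol in electronic energy between the separate, relaxed molecules of the two sides at M06-2X/def2-TZVP//B3LYP-D3(BJ)/def2-SVP in the gas phase. Next stands a reaction energy of 0.9 kcal/mol in electronic energy between the separate, relaxed molecules of the two sides at PBE0-D3(BJ)/def2-SVP//B3LYP-D3(BJ)/def2-SVP in the gas phase. The series closes with a reaction energy of -2.6 kcal/mol in electronic energy between the separate, relaxed molecules of the two sides at ωB97M-V/def2-TZVP//B3LYP-D3(BJ)/def2-SVP in the gas phase and a reaction energy of 0.7 kcal/mol in electronic energy between the separate, relaxed molecules of the two sides at ωB97X-D/def2-SVP//B3LYP-D3(BJ)/def2-SVP in the gas phase.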